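`[H]/[N:5]=[C:8](/[C:7](O)=[N:4]/O)[NH:1]C`

In this reaction one bond forms, N1-N4, and one breaks, N1-C8. Which other reactions change the same bonds, and what can they tell about this one before its own saddle point is looked at?

The structures come first. The reactant is `[H]/[N:5]=[C:8](/[C:7](O)=[N:4]/O)[NH:1]C`. N1 carries a methyl group and a hydrogen and is bonded to C8. C8 is also double-bonded to N5 and single-bonded to C7. C7 bears a hydroxyl group and is double-bonded to N4, which bears a hydroxyl group of its own. The product is `C[NH:1][N:4](O)[C:7](O)=[C:8]=[NH:5]`. Here the methylamino nitrogen N1 has left C8 and sits on N4. As drawn, C7-N4 drops to a single bond and C7-C8 rises to a double bond, so C8 ends up with a double bond on either side. The methylamino group thus moves from one end of the C8, C7, N4 chain to the other, and N1, C8, C7 and N4 are the four atoms that form a ring at the transition state, with N5 outside it.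

What makes a set of reactions one class with this one?

The class is defined by the bonds that form, break and change their bond order (N1-N4 forms, N1-C8 breaks, and C7-C8 and C8-N5 and C7-N4 change their bond order), by one reactant molecule and by the RGD1 data set, computed anew at B3LYP-D3(BJ)/def2-SVP; nothing else is shared by rule. The numbers of the class are counted over 43 of the reactions of this class from the RGD1 data set that we have computed anew, each with a path of our own that joins its two ends.

How long are the two bonds at the saddle points of the class? For the breaking bond the count over these reactions gives a median N1-C8 length of 1.57 Å at the transition states of the class and a 90th-percentile N1-C8 length of 1.95 Å. For the forming bond it gives a 10th-percentile N1-N4 length of 1.71 Å. What does this say for the present case? For the new bond, the class card's estimate of 1.81 Å for N1-N4 at the transition state, made without this reaction, came out 0.08 Å too long. For the old one, the class card's estimate of 1.57 Å for N1-C8 at the transition state, made without this reaction, came out 0.04 Å too long. The optimised saddle point of this reaction itself has N1-N4 at 1.73 Å and N1-C8 at 1.53 Å at the transition state.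

How do the two bonds stand against one another there? A word on the yardstick is needed: bond orders are Wiberg bond orders in the IAO basis, at B3LYP-D3(BJ)/def2-SVP. By that yardstick, at the transition state, N1-C8 is less advanced than N1-N4, and this is a central transition state.

Now the question a chemist cares about: how high is the climb? For what comes next, energies are given in electronic energy at ωB97M-V/def2-TZVP//B3LYP-D3(BJ)/def2-SVP in the gas phase, unless something else is named, and a barrier is counted from the minimum at the reactant end of the path. The anchor is a median barrier of the class of 86.4 kcal/mol in electronic energy above the minimum at the reactant end of the path. Beside it the class has a median reaction energy of the class of 54.1 kcal/mol in electronic energy. How good is such a median as a stand-in for one reaction? The test over the counted reactions yields a mean absolute error of 9.7 kcal/mol for the card's own estimate of the barrier in electronic energy (the median of the other members), each member left out in turn, and for 28% of the members the left-out estimate lies within two kcal/mol of the calculated barrier. For the reaction at hand, the class card's estimate of 86.3 kcal/mol for the barrier in electronic energy above the minimum at the reactant end of the path at ωB97M-V/def2-TZVP//B3LYP-D3(BJ)/def2-SVP in the gas phase, made without this reaction, came out 4.1 kcal/mol too low. What does its own path give? Between its ends the calculation finds a reaction energy of 58.5 kcal/mol in electronic energy between the minima at the two ends of the path at ωB97M-V/def2-TZVP//B3LYP-D3(BJ)/def2-SVP in the gas phase. The migration of N1 from C8 to N4 comes with a barrier of 90.4 kcal/mol in electronic energy above the minimum at the reactant end of the path at ωB97M-V/def2-TZVP//B3LYP-D3(BJ)/def2-SVP in the gas phase.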